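Here is the step on the board, colleagues: `FC(F)(F)[C:2](=[NH:1])[O:8][CH2:4]/[CH:6]=[CH:7]/c1ccco1>>FC(F)(F)[C:2]([NH:1][C@@H:7](c1ccco1)[CH:6]=[CH2:4])=[O:8]`.

The forecaster reasoned at once that the imidate carbon-nitrogen double bond would give way to a much stronger amide carbonyl. To the forecaster that exchange would be the driving force of the whole step. As drawn, from left to right, this step is a [3,3]-sigmatropic rearrangement of an allylic imidate to an amide (the Overman type).

Let us read the atoms off the left-hand side. C2 carries the trifluoromethyl group, a double bond to N1 and a single bond to O8. O8 is joined to the methylene carbon C4, C4 to C6, and C6 by a double bond to C7, which bears the furan ring. On the right-hand side the new bond from nitrogen lands on C7, the carbon with the furan ring, and C4 is now the terminal methylene of a vinyl group. C2 is the amide carbon, with the trifluoromethyl group still in place. So we can write the changes down bond by bond. O8-C4 breaks and N1-C7 forms. C2-O8 rises to a double bond and N1-C2 drops to a single bond. C4-C6 rises to a double bond and C6-C7 drops to a single bond.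

Back to the forecaster now, with only this drawing in hand. The forecaster reasoned that the trifluoromethyl group on C2 would make N1 a poorer nucleophile and O8 a better leaving partner. It reasoned that the furyl ring on C7 would stabilize positive character building at C7 as the allyl fragment became cation-like. The forecaster concluded that both effects would favor a dissociative transition state. The forecaster pictured O8-C4 as stretched at that point and N1-C7 as noticeably longer than O8-C4. It judged the transition state to be central in bond order. It reasoned that losing the conjugation between the alkene and the furan ring would cost a little and that the furyl stabilization of the transition state would outweigh that cost. The forecaster concluded that the barrier would lie below that of an unactivated rearrangement.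

Now we turn to the computed structures. The calculation locates a saddle point with a single imaginary frequency of 308i cm-1. The path has a single stage, and the reacting atoms form a ring of six atoms in a chair. What moves in that mode? Of the stretching of the two forming and breaking bonds in the imaginary mode, O8-C4 makes up 57%.

We take the breaking bond on the board. The path opens with an O8-C4 distance of 1.45 Å at the reactant end of the path. The saddle point of the path has an O8-C4 distance of 2.14 Å at the transition state. The forecast of 2.05 Å for O8-C4 was 0.09 Å too short, which counts as a hit.

Next we go to the bond that forms. The path ends with an N1-C7 distance of 1.48 Å at the product end of the path, and the saddle point has an N1-C7 distance of 2.30 Å at the transition state. The forecast of 2.40 Å for N1-C7 was 0.10 Å too long, which counts as a hit.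

How far has each bond travelled by this point? The charges are IAO charges and the bond orders are of Wiberg's kind, in the IAO basis, at B3LYP-D3(BJ)/def2-SVP. The two bonds that form and break carry a bond order of 0.24 for N1-C7 at the transition state and a bond order of 0.26 for O8-C4. Around C2 we write in a bond order of 1.44 for C2-O8 and a bond order of 1.53 for N1-C2. Along the allyl carbons we write in a bond order of 1.53 for C4-C6 and a bond order of 1.38 for C6-C7.

Now we put these on a common scale. N1-C7 stands at 26% of its change in bond order, and O8-C4 stands at 71% of its change in bond order. O8-C4 is further along than N1-C7 at the transition state, and along the path O8-C4 changes before N1-C7. The structure has a synchronicity of 0.54 at the transition state. The two forming and breaking bonds have made 48% of their change in bond order on average at the transition state. The blind forecast that the transition state would be central holds: this is a central transition state.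

That leaves the energy, the remaining question on our board. Barriers are counted from the reactant at its lowest located minimum; unless something else is named they are given in electronic energy, in the gas phase, at ωB97M-V/def2-TZVP//B3LYP-D3(BJ)/def2-SVP. Between the two sides of the drawing the calculation arrives at a reaction energy in electronic energy between the separate, relaxed molecules of the two sides at ωB97M-V/def2-TZVP//B3LYP-D3(BJ)/def2-SVP in the gas phase that comes to -11.6 kcal/mol. The climb from the reactant to the transition state comes out as a 37.3 kcal/mol barrier in electronic energy above the reactant at its lowest located minimum at ωB97M-V/def2-TZVP//B3LYP-D3(BJ)/def2-SVP in the gas phase. The blind forecast of 24.0 kcal/mol for the barrier in electronic energy above the reactant at its lowest located minimum at ωB97M-V/def2-TZVP//B3LYP-D3(BJ)/def2-SVP in the gas phase was 13.3 kcal/mol too low.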